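Study note, reading outward from the reacting atoms: `CC(C)C(C)(C)[S@@H+:3][SiH2-:2]>>CC(C)C(C)(C)[S:3][SiH3:2]`. As drawn, from left to right, this step is a shift of a hydrogen from sulfur to silicon in the Lewis adduct of a silylene with a single thiol molecule, the second half of the insertion into the S-H bond, computed in the gas phase.

In the reactant, S3 has three partners: H3, Si2 and a carbon that bears two methyl groups and an isopropyl group. Si2 has two hydrogens of its own and S3 as its one heavy neighbour. The drawing puts a formal positive charge on S3 and a formal negative charge on Si2, and S3 is drawn as a stereocentre. The S3-H3 bond breaks and the Si2-H3 bond forms in the same step. The product carries no formal charges: S3 is bonded only to its carbon and to Si2, and Si2 now has three hydrogens, the former H3 among them.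

The structures are the gas-phase ones throughout, and a solvent model is laid on them in single-point calculations; every barrier here is an electronic energy at B3LYP-D3(BJ)/def2-SVP; a barrier is counted from the reactant at its lowest located minimum. For this step the calculation gives a barrier of 17.8 kcal/mol in the gas phase and of 20.1 kcal/mol in a conductor-like polarizable continuum model of toluene: a change of +2.3 kcal/mol. In the class as counted, 141 steps, the same change of medium shifts the barrier by +2.0 kcal/mol in the median, and by +1.5 kcal/mol to +2.4 kcal/mol in eight of ten; this step, itself counted, lies within that span. Should a further step of the class come up, the barrier in the conductor-like model of toluene is estimated as the one in the gas phase plus 2.0 kcal/mol; the margin that goes with the estimate is 0.5 kcal/mol, the farthest that the span runs from its median; what the margin covers is the shift's spread among the counted steps, not a model's error. Worked through for this step, 17.8 kcal/mol plus 2.0 kcal/mol equals 19.8 kcal/mol, beside 20.1 kcal/mol computed in the conductor-like model of toluene; the two lie 0.3 kcal/mol apart, inside the margin; had nothing been added, 2.3 kcal/mol would lie between the two.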